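A forecaster given the drawn structures, the list of changing bonds, the level and the medium could reason from the connectivity alone, and it had access to no energy, length or bond order from the calculation. The step it could see is `COC(OC)[C@@H:1]1[O:2][C:9](=O)[C:3]1(C)C>>COC(OC)[CH:1]=[O:2].C[C:3](C)=[C:9]=O`. The step drawn here, read from left to right, is a [2+2] cycloreversion of a beta-lactone to a ketene and a carbonyl compound.

The reactant holds a four-membered ring of three carbons and one oxygen. C9 is the carbonyl carbon of that ring and is bonded to O2 and C3. C3 carries two methyl groups. C1 carries the dimethoxymethyl group and one hydrogen, and it is joined to O2 and C3. As drawn, C3-C1 and O2-C9 break, C3-C9 rises to a double bond in the ketene, and C1-O2 rises to a double bond in the aldehyde. One fragment keeps C1 and O2, and the other keeps C3 and C9.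

The forecaster reasoned that the two ring bonds would break at once but unevenly. It reasoned that the formally forbidden character of such a process would give the transition state some zwitterionic character. The forecaster thought that the two methyl groups on C3 would stabilise positive character on that carbon as C3-C1 stretched, but it probably mistook the polarity, since C3 lies next to the carbonyl group and should take on negative, enolate-like character. Even with two new double bonds in prospect, the cleavage was expected to need the activation typical of thermal ring fragmentations. The forecaster expected C3-C1 to be the more stretched of the two ring bonds at the transition state, and it expected O2-C9 to be lengthened to a lesser degree. The forecaster concluded that a structure with one bond largely broken and the other partly broken would stand central on the path, and it judged that the ketene geometry would not yet have developed.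

The energies come next. Energies are given in enthalpy at ωB97M-V/def2-TZVP//B3LYP-D3(BJ)/def2-SVP in the gas phase, unless something else is named, and a barrier is counted from the minimum at the reactant end of the path. For the step as a whole, the calculation gives a reaction energy of 31.9 kcal/mol in enthalpy between the minima at the two ends of the path at ωB97M-V/def2-TZVP//B3LYP-D3(BJ)/def2-SVP in the gas phase. The path has to cross a barrier in enthalpy above the minimum at the reactant end of the path at ωB97M-V/def2-TZVP//B3LYP-D3(BJ)/def2-SVP in the gas phase that comes to 58.6 kcal/mol. The blind forecast of 42.0 kcal/mol for the barrier in enthalpy above the minimum at the reactant end of the path at ωB97M-V/def2-TZVP//B3LYP-D3(BJ)/def2-SVP in the gas phase lies 16.6 kcal/mol under the calculated value. Along the path the bonds change in one stage.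

Attention then turns to the ring itself, one breaking bond at a time. The carbon-carbon ring bond has C3-C1 at 1.55 Å at the reactant end of the path and C3-C1 at 2.11 Å at the transition state. The forecast of 2.20 Å for C3-C1 is 0.09 Å longer than the calculated value and counts as a hit. Its carbon-oxygen counterpart in the ring has O2-C9 at 1.37 Å at the reactant end of the path and O2-C9 at 2.04 Å at the transition state. The forecast of 1.82 Å for O2-C9 is 0.22 Å shorter than the calculated value. The guess that C3-C1 would be the more stretched of the two bonds does not hold: O2-C9 has lengthened more.

How far have the four changing bonds come? Bond orders are Wiberg bond orders in the IAO basis and charges are IAO charges, at B3LYP-D3(BJ)/def2-SVP. The two ring bonds carry a C3-C1 bond order of 0.36 at the transition state and an O2-C9 bond order of 0.27. The two bonds that end as double bonds show a C3-C9 bond order of 1.32 and a C1-O2 bond order of 1.38. C3-C1 has covered 63% of the way to its product bond order, and O2-C9 has covered 74% of the way to its product bond order. The two breaking bonds have made 69% of their change in bond order on average. The blind forecast that the transition state would be central does not hold: the saddle point is late.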